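Let us put the drawn reaction on the board: `O=C1C=CCCN1C(=O)/C=C/c1c(=O)oc2ccccc2[c:6]1[O-:1].C[CH2:2][Br:3]>>C[CH2:2][O:1][c:6]1c(/C=C/C(=O)N2CCC=CC2=O)c(=O)oc2ccccc21.[Br-:3]`. The forecaster thought of the oxygen anion O1 before anything else and judged it weak as a nucleophile. It reasoned that the charge on O1 flows through C6 into the ring carbonyl and on into the conjugated alkene and the acylated group beside it. The anion should therefore be much more stabilized than a simple phenoxide, with O1 holding only part of the charge. O1 would have to gather charge in order to attack, and the forecaster thought that this would raise the barrier. On the other partner, the forecaster judged that the methyl group on C2 would add a small penalty and that bromide would remain a good leaving group. It expected a barrier above what a strongly basic oxygen anion would face.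

The forecaster reasoned that a stabilized, poor nucleophile should give a somewhat product-like transition state. The step itself was thought to be close to thermoneutral. The forecaster expected C2-Br3 to be well stretched at the saddle point, and it expected O1-C2 to be clearly longer than in the product ether.

The change drawn is a halide displacement at carbon by an aryloxide.

Now we turn to the numbers. Geometries and energies were obtained with a neural network potential named OrbMol v2. Counting starts at the two partners' complex, with gas-phase electronic energy, except where stated.

How high is the climb for our two partners? The climb comes out as a 28.4 kcal/mol barrier. The blind guess of 22.0 kcal/mol for the barrier turned out 6.4 kcal/mol too low. A single initial conformer underlies the barrier.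

Let us sketch the saddle point itself. The angle at C2 gives O1-C2-Br3 at 167° in the transition state. GFN2-xTB supplied both the charges and the Wiberg bond orders. Inside the substrate we note a bond order of 1.36 for C6-O1 at the saddle point. We mark the two partners on the board as well: the substrate has given up charge at the transition state, and the bromoethane has taken up charge at the saddle point.

The bonds at C2 come next. The calculation finds a bond order of 0.39 for C2-Br3 at the transition state beside a bond order of 0.42 for O1-C2.

Now the carbon-bromine bond. We draw C2-Br3 measuring 1.97 Å at the reactant end of the path beside C2-Br3 measuring 2.63 Å at the saddle point. The guess of 2.40 Å for C2-Br3 lay 0.23 Å too short.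

On the oxygen side, we write O1-C2 measuring 1.46 Å at the product end of the path next to O1-C2 measuring 1.91 Å at the transition state. The forecast of 2.00 Å for O1-C2 proved 0.09 Å too long. The potential was trained to match ωB97M-V with def2-TZVPD.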